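One bond has to be made and one broken in `CS(=O)(=O)O[B:8](OS(C)(=O)=O)[CH2:5][C:4](C)=[O:7]>>CS(=O)(=O)O[B:8](OS(C)(=O)=O)[O:7][C:4](C)=[CH2:5]`: B8-O7 forms and B8-C5 breaks. The step drawn here, read from left to right, is a 1,3-shift of boron from carbon to oxygen in an alpha-boryl ketone. On the left, B8 carries two methanesulfonate groups and the methylene carbon C5, and C5 is joined to the carbonyl carbon C4, which also bears a methyl group. On the right, B8 still carries both methanesulfonate groups, but its third bond now runs to O7. In the same step C5-C4 rises to a double bond and C4-O7 drops to a single bond, which leaves a methylene end on C4. Boron thus passes from one end of the three-atom unit C5, C4, O7 to the other.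

The saddle point of this shift and the minima on both sides were optimised at B3LYP-D3(BJ)/def2-SVP, and each further level is a single point on those geometries. How high is the barrier to the shift? What reaction energy goes with it? And how far do the two numbers differ from level to level? Barriers are counted from the reactant at its lowest located minimum; unless something else is named they are given in electronic energy, in the gas phase, at B3LYP-D3(BJ)/def2-SVP. The saddle point lies at a 16.2 kcal/mol barrier in electronic energy above the reactant at its lowest located minimum at B3LYP-D3(BJ)/def2-SVP in the gas phase. The two ends of the step are separated by a reaction energy of -10.4 kcal/mol in electronic energy between the separate, relaxed molecules of the two sides at B3LYP-D3(BJ)/def2-SVP in the gas phase.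

The first single point is B3LYP/6-31G(d). For the saddle point it yields a 16.9 kcal/mol barrier in electronic energy above the reactant at its lowest located minimum at B3LYP/6-31G(d)//B3LYP-D3(BJ)/def2-SVP in the gas phase. The two ends of the step now come with a reaction energy of -10.2 kcal/mol in electronic energy between the separate, relaxed molecules of the two sides at B3LYP/6-31G(d)//B3LYP-D3(BJ)/def2-SVP in the gas phase. Set against B3LYP-D3(BJ)/def2-SVP, B3LYP/6-31G(d)//B3LYP-D3(BJ)/def2-SVP moves the barrier, counted from the reactant at its lowest located minimum, by 0.7 kcal/mol, which counts as about the same, both in electronic energy in the gas phase.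

The second single point, ωB97X-D/def2-SVP, has the same basis set as the level of the geometry and another functional. What does it make of this saddle point? The answer is a 15.4 kcal/mol barrier in electronic energy above the reactant at its lowest located minimum at ωB97X-D/def2-SVP//B3LYP-D3(BJ)/def2-SVP in the gas phase. The step itself carries a reaction energy of -8.2 kcal/mol in electronic energy between the separate, relaxed molecules of the two sides at ωB97X-D/def2-SVP//B3LYP-D3(BJ)/def2-SVP in the gas phase. Set against B3LYP-D3(BJ)/def2-SVP, ωB97X-D/def2-SVP//B3LYP-D3(BJ)/def2-SVP moves the barrier, counted from the reactant at its lowest located minimum, by 0.8 kcal/mol, which counts as about the same, both in electronic energy in the gas phase.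

The third single point pairs that same functional with another basis set, in ωB97X-D/6-311+G(d,p). Here the saddle point stands at a 17.7 kcal/mol barrier in electronic energy above the reactant at its lowest located minimum at ωB97X-D/6-311+G(d,p)//B3LYP-D3(BJ)/def2-SVP in the gas phase. For the step as a whole the calculation arrives at a reaction energy of -5.5 kcal/mol in electronic energy between the separate, relaxed molecules of the two sides at ωB97X-D/6-311+G(d,p)//B3LYP-D3(BJ)/def2-SVP in the gas phase. Set against B3LYP-D3(BJ)/def2-SVP, ωB97X-D/6-311+G(d,p)//B3LYP-D3(BJ)/def2-SVP raises the barrier, counted from the reactant at its lowest located minimum, by 1.5 kcal/mol, both in electronic energy in the gas phase.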